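Which bonds have to be made and broken in `C1CO[B:8]([CH2:9][CH:1]=[CH2:5])O1.c1csc([CH:7]=[O:2])c1>>c1csc([C@H:7]([CH2:5][CH:1]=[CH2:9])[O:2][B:8]2OCCO2)c1`? The step drawn here, read from left to right, is an allylboration of an aldehyde. You have two bonds to make, C5-C7 and B8-O2, and one to break, C9-B8. What are the two molecules? On the left you have a boron compound: B8 stands in a five-membered ring with two oxygens and two carbons, and its third bond goes to C9, the methylene end of a three-carbon chain. Along that chain, C9 is joined to C1 by a single bond and C1 to C5 by a double bond, with C5 as the other methylene end. Beside it you have the aldehyde: C7 is the carbonyl carbon, doubly bonded to O2, carrying one hydrogen and attached to a thiophene ring at the carbon next to sulfur. What happens to the double bonds? C5-C1 drops to a single bond, C1-C9 rises to a double bond, and O2-C7 drops to a single bond. What do the reacting atoms form at the saddle point? B8, C9, C1, C5, C7 and O2 form a ring of six atoms there, a chair. And what is new in the product? C7 now bears its hydrogen, the thiophene ring, O2 and C5, and is drawn as a stereocentre. B8 now bears three oxygens: O2 and the two of its five-membered ring. The geometries come from B3LYP-D3(BJ)/def2-SVP; the barriers, electronic energies in the gas phase, count from the separated molecules. Between B3LYP-D3(BJ)/def2-SVP and ωB97M-V/def2-TZVP this step's barrier moves by +7.6 kcal/mol: from 3.2 kcal/mol to 10.8 kcal/mol. Over 70 steps of the class, computed alike, that change has a median of +7.0 kcal/mol; its middle eight tenths run from +5.5 kcal/mol to +8.9 kcal/mol: this step lies inside that span. The barrier at B3LYP-D3(BJ)/def2-SVP with the class's median added came within 1.9 kcal/mol of the barrier at ωB97M-V/def2-TZVP in eight of ten or more of these steps: allow for as much on a next step of the class. For this step the sum is 10.2 kcal/mol and the barrier at ωB97M-V/def2-TZVP 10.8 kcal/mol: 0.6 kcal/mol apart, within the allowance; with nothing added the two barriers lie 7.6 kcal/mol apart; this step is itself among the 70 steps counted.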